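I start with the drawing: `[BH3-:3][NH3+:5].COC[C:4](c1ccoc1)=[O:2]>>[BH2:3][NH2:5].COC[C@H:4](c1ccoc1)[OH:2]`. The carbonyl carbon C4 carries a furan ring on one side and a methoxymethyl group on the other, and O2 is the ketone oxygen on C4. In the other molecule boron and nitrogen are joined directly, with a formal minus charge on B3 and a formal plus charge on N5. H3 is one of the three hydrogens on B3, and H5 is one of the three hydrogens on N5. Partner A is `[BH3-:3][NH3+:5]`, which bears H3, B3, N5 and H5, and partner B is `COC[C:4](=[O:2])c1ccoc1`, which bears O2 and C4. The step drawn here, read from left to right, is a transfer of two hydrogens from an amine borane to a carbonyl group.

Reading the two sides against each other, I count what has to change. B3-H3 and H5-N5 have to break, and H3-C4 and H5-O2 have to form. That leaves plenty open. How far has each of these bonds come at the saddle point? Do the two hydrogens cross in one movement, or is there a stop along the way? Which partner gives up electrons? What does it cost to bend each partner into shape, and how high is the climb?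

Bond orders are Wiberg bond orders in the IAO basis and charges are IAO charges, at B3LYP-D3(BJ)/def2-SVP. The optimised saddle point has lengths of 1.33 Å for H5-O2 and 1.42 Å for H3-C4 and 1.17 Å for H5-N5 and 1.36 Å for B3-H3 at the transition state. For comparison, the bonds that break start from H5-N5 measuring 1.04 Å at the reactant end of the path and B3-H3 measuring 1.23 Å. The new bonds finish at H5-O2 measuring 0.97 Å at the product end of the path and H3-C4 measuring 1.11 Å.

Take H5, the hydrogen that moves from N5 to O2. H5-O2 stands at 31% of its change in bond order at the transition state, and H5-N5 stands at 31% of its change in bond order. H5-O2 and H5-N5 are about equally far along at the transition state, and along the path H5-O2 and H5-N5 change together. Now H3, the hydrogen that moves from B3 to C4. H3-C4 stands at 43% of its change in bond order at the transition state, and B3-H3 stands at 46% of its change in bond order. B3-H3 and H3-C4 are about equally far along at the transition state. Setting the two hydrogens side by side, at the transition state, H5-N5 is less advanced than B3-H3. The carbon-oxygen bond, drawn double on the left and single on the right, stands at a C4-O2 bond order of 1.33 at the transition state. Across the whole step, on average the four forming and breaking bonds stand at 38% of their change in bond order, and the transition state is early. As for a stop along the way, the path has a single stage, with a synchronicity of 0.88 at the transition state.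

Next, the electrons. Partner A has given up 0.25 e of charge at the transition state, and partner B has taken up 0.25 e of charge at the transition state. The carbonyl oxygen goes from -0.45 e on O2 at the reactant end of the path to -0.56 e on O2 at the transition state. The boron goes from -0.35 e on B3 at the reactant end of the path to -0.17 e on B3 at the transition state. On the orbital side, the gap from the HOMO of partner B to the LUMO of partner A at B3LYP-D3(BJ)/def2-SVP, 6.8 eV, is larger than the gap from the HOMO of partner A to the LUMO of partner B at B3LYP-D3(BJ)/def2-SVP, 6.0 eV.

That brings me to the cost. Energies are given in free energy (harmonic, 1 M) at ωB97M-V/def2-TZVP//B3LYP-D3(BJ)/def2-SVP in the gas phase, unless something else is named, and a barrier is counted from the separated molecules. Bending comes into it for both molecules, and the electronic distortion energy of partner B at B3LYP-D3(BJ)/def2-SVP in the gas phase, 16.5 kcal/mol, is smaller than that of partner A, 21.2 kcal/mol. Once the partners are in shape, the 21.2 kcal/mol of electronic energy to distort partner A, the 16.5 kcal/mol of electronic energy to distort partner B and the electronic interaction energy of -34.9 kcal/mol between them add up to the barrier of 2.8 kcal/mol in electronic energy above the separated molecules at B3LYP-D3(BJ)/def2-SVP in the gas phase. For the climb in free energy, the calculation gives a barrier of 15.5 kcal/mol in free energy (harmonic, 1 M) above the separated molecules at ωB97M-V/def2-TZVP//B3LYP-D3(BJ)/def2-SVP in the gas phase. The step ends with a reaction energy of -18.6 kcal/mol in free energy (harmonic, 1 M) between the separate, relaxed molecules of the two sides at ωB97M-V/def2-TZVP//B3LYP-D3(BJ)/def2-SVP in the gas phase.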